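`C=[CH:9][CH:5]=O.N/[CH:3]=[CH:2]\N`

I start with the ring. Four carbons carry the whole event: C2, C3, C5 and C9. At the transition state these reacting atoms form a ring of four atoms. I want to know who sits where.

The first partner is `C=[CH:9][CH:5]=O`. C5 is the aldehyde carbon. C9 is its neighbour, and C9 also carries the terminal methylene end through a double bond. The single bond C5-C9 joins the formyl group to the vinyl group.

The second partner is `N/[CH:3]=[CH:2]\N`. C2 and C3 share a double bond. Each carries one amino group.

The product is `C=[CH:9][CH:3](N)[CH:2](N)[CH:5]=O`. I read it off atom by atom. C3 now holds the vinyl group through C9. C2 now holds the formyl group through C5. C5 and C9 are no longer joined. So the alkene has been slipped in between formyl and vinyl.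

The bookkeeping is short. C2-C5 forms. C3-C9 forms. C5-C9 breaks. C2-C3 drops to a single bond. Two bonds form and one breaks.

Now my questions. Which bond changes before which? Where on the path does the transition state lie? How high is the barrier?

I need conventions before I look at any point. For the bonds, bond orders are Wiberg bond orders in the IAO basis. For the energies, what follows is electronic energy at B3LYP-D3(BJ)/def2-SVP in the gas phase wherever nothing else is named, with each barrier counted from the complex of the two partners.

I go to the reactant end of the path and look at the two contacts between the partners, and at the bond inside the aldehyde partner. In the calculation, at 1% of the stretch of the path in which the bonds change the electronic energy at B3LYP-D3(BJ)/def2-SVP in the gas phase is 14.2 kcal/mol above the complex of the two partners, with C2-C5 at 2.30 Å (bond order 0.13), C3-C9 at 2.76 Å (0.01), C5-C9 at 1.49 Å (1.04).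

That gives me a place to stand. The question of sequence comes next. I ask it for the two new bonds. As for them, along the path C2-C5 changes before C3-C9. I ask it again for the formyl carbon, which trades one carbon neighbour for another. Here along the path C5-C9 lags behind C2-C5.

Next I want the top. Where is it? The computed path answers that the transition state lies at 57% of the stretch of the path in which the bonds change.

How high is that top? The climb comes out as a barrier of 53.4 kcal/mol in electronic energy above the complex of the two partners at B3LYP-D3(BJ)/def2-SVP in the gas phase. A second level on the same geometry gives a barrier of 54.7 kcal/mol in electronic energy above the complex of the two partners at ωB97M-V/def2-TZVP//B3LYP-D3(BJ)/def2-SVP in the gas phase.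

One more stop, on the product side of the top. What I look at there is the vinyl carbon C9, standing between C5 and C3. On that side, at 75% of the stretch of the path in which the bonds change the electronic energy at B3LYP-D3(BJ)/def2-SVP in the gas phase is 42.4 kcal/mol above the complex of the two partners, with C2-C5 at 1.54 Å (bond order 0.92), C3-C9 at 1.98 Å (0.62), C5-C9 at 2.04 Å (0.28).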